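How high is the barrier here? I turn to the drawing. `[Rh+2:6]<-1<-2<-3<-4([O:1]C(C)=[O:3])(<-[c]5([c]1(C)[c]4(C)[c]3([c-]25C)C)C)<-[n:2]1c(-c2c(OC)ccc[cH:5]2)cc(O)c2ccc(nc21)C>>[Rh+2:6]<-1<-2<-3<-4<-5([c:5]6cccc(c6-c6[n:2]1c1c(ccc(n1)C)c(c6)O)OC)(<-[c]1([c-]5([c]2(C)[c]3([c]41C)C)C)C)<-[O:1]=C([OH:3])C` An arrow in the drawing marks a ligand atom that lends electrons to the metal, and neighbouring carbons with arrows are held side-on as one unit. By the drawing, Rh6-C5 and H5-O3 form, and C5-H5 breaks. The step is a metalation of an aromatic carbon by rhodium, with the proton passed to a bound carboxylate. The ligands of Rh6 at the start include pentamethylcyclopentadienyl and acetate. I find the ring nitrogen N2 on Rh6 as well. A second ring nitrogen lies beside it, and the fused heterocycle carries a hydroxy group and a methyl group. I follow the aryl ring next. One ortho position holds a methoxy group, the other holds C5. I count a five-membered ring once Rh6 and C5 join. The complex is a cation with one charge, taken without a counterion. A neural network potential named OrbMol v2 gave coordinates and energies.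

Given the kind of step, the drawing and a short note on the start, and no number, the forecaster saw a cationic half-sandwich with N2 bound, acetate held through O1, and the free carbonyl oxygen O3 facing the ortho carbon-hydrogen bond. No ligand had to leave first, so it pictured a compact, concerted hydrogen transfer through a six-membered arrangement, ending in a five-membered metallacycle. It reasoned that the positive charge made the metal electrophilic and that acetate, held at one point, was a good internal base with O3 ready to act. It took the main cost to be geometric: the aryl ring had to turn toward the plane of the naphthyridine against the methoxy group, the crowded pentamethylcyclopentadienyl ligand and the second ring nitrogen, and it therefore judged the barrier fairly high. It counted the methoxy group, meta to C5, as a mild help that left this carbon slightly electron-poor. It weighed the strong metal-aryl bond against the loss of the anionic oxygen donor, with acetic acid staying on through its carbonyl oxygen, and judged the step nearly thermoneutral, perhaps slightly downhill. At the top of the barrier it pictured the metal-carbon bond as mostly formed and the carbon-hydrogen bond clearly stretched, with the hydrogen roughly midway.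

Now the calculation. OrbMol v2 was fitted to ωB97M-V/def2-TZVPD, and a small network taught at this level on like steps corrected its electronic energies. The electronic energies hold no zero-point energy, while a hydrogen moves in this step. Opening the carboxylate chelate comes before this step and is not in the barrier. The measure is gas-phase electronic energy, from the first minimum. I find that the step has an 8.3 kcal/mol barrier. The barrier is that of one initial conformer. On the barrier the forecaster gave 17.5 kcal/mol, which is 9.2 kcal/mol too high. The end lies 7.6 kcal/mol below the start. On the end minus the start the forecaster offered -1.5 kcal/mol, which is 6.1 kcal/mol too high.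

I go through the geometry now. H5-O3 runs from 1.32 Å at the top of the barrier to 0.98 Å in the final form. At the top of the barrier the angle C5-H5-O3 comes to 164°. Rh6-O1 measures 2.10 Å at the top of the barrier, against 2.04 Å in the starting form and 2.17 Å in the final form. At the top of the barrier the angle O1-Rh6-C5 comes to 100°. The angle N2-Rh6-C5 is 76° at the top of the barrier and 78° in the final form. I keep the two bonds the forecaster named for last. At the top of the barrier Rh6-C5 reads 2.23 Å; it is 2.75 Å in the starting form and 2.03 Å in the final form. The guess of 2.22 Å for Rh6-C5 in the transition structure ended up 0.01 Å too short. In the starting form C5-H5 is 1.09 Å, at the top of the barrier 1.33 Å. The guess of 1.35 Å for C5-H5 at the transition state ended up 0.02 Å too long.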